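`CC(=O)c1ccc([C:2]2=[CH:1][C@@H:5]3O[C@H:3]2[CH:7]=[CH:8]3)cc1`

Exam question: which bonds change in this step, what is each molecule built from, and how far, and which way, is its barrier corrected?

As drawn, C2 bears a para-acetylphenyl group, C1 bears one hydrogen, C3 and C5 each bear one hydrogen and the bridging oxygen, and C7 and C8 each bear one hydrogen: `CC(=O)c1ccc([C:2]2=[CH:1][C@@H:5]3O[C@H:3]2[CH:7]=[CH:8]3)cc1>>CC(=O)c1ccc([C:2]#[CH:1])cc1.o1[cH:5][cH:8][cH:7][cH:3]1`.

As drawn, from left to right, this step is a retro-Diels-Alder loss of an alkyne from a 7-oxanorbornadiene to a furan.

The reactant is a bicycle. Its six-membered carbon ring runs from C1 through C2, C3, C7, C8 and C5 and back to C1, and the oxygen links C3 and C5. Two five-membered rings share this oxygen: one holds C1 and C2 with their double bond, the other holds C7 and C8 with theirs. C3 and C5 are the two bridgehead carbons, and each is a stereocentre as drawn. C2 is the substituted end of the C1-C2 double bond. The acetyl group and the phenyl ring that carries it stand unchanged in the alkyne.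

Two bonds break, C1-C5 and C2-C3, and each joins a bridgehead carbon to a carbon of the C1-C2 double bond. The oxygen keeps both of its bonds, to C3 and to C5. In the same step, C1-C2 rises to a triple bond. C5-C8 and C3-C7, single bonds in the reactant, each rise to a double bond, and C7-C8 drops to a single bond.

Two molecules result, and no stereocentre remains in either. The alkyne is terminal, with its hydrogen on C1 and the para-acetylphenyl group on C2. In the furan, C3 and C5 are the two carbons bonded to the oxygen, each bearing its hydrogen, and C7 and C8 are the other two ring carbons.

In this class one molecule passes through the saddle point; level, geometries and harmonic frequencies: B3LYP-D3(BJ)/def2-SVP, gas phase; both barriers count from the reactant at its lowest located minimum.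

The energy that vibrations keep at absolute zero, the zero-point energy, differs between starting point and saddle point: that difference is added.

A correction of -2.9 kcal/mol leads from 34.4 kcal/mol in electronic energy to 31.5 kcal/mol with zero-point energy.

196 reactions counted for the class: a median correction of -2.9 kcal/mol, four in five between -3.4 kcal/mol and -2.3 kcal/mol.

Taking 2.9 kcal/mol off the electronic barrier of each of these reactions gave the one with zero-point energy to within 0.6 kcal/mol in at least four cases in five: the margin to keep.

Here: 34.4 kcal/mol less 2.9 kcal/mol leaves 31.5 kcal/mol, against 31.5 kcal/mol computed: 0.0 kcal/mol apart, inside the margin. On the same geometries the more reliable ωB97M-V/def2-TZVP gives this step an electronic barrier of 42.0 kcal/mol.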